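Exam question: in the step `C=[C:7](C[C:2](C)=[C:8](N)N)[O:9]C>>C=[C:7]1C[C@@:2]1(C)[C:8](N)(N)[O:9]C`, which groups sit on the reacting atoms, which bonds change between them, and what does the calculation give for its barrier?

The steps classed with this one are steps that start from one molecule, taken from a public data set and computed anew; they share one pattern of bonds with it: a carbon-carbon bond forms, a carbon-oxygen bond forms, a carbon-oxygen bond breaks and a carbon-carbon double bond becomes a single bond. In the steps of one class the same bonds change and the same ones share an atom; the members have at most 10 non-hydrogen atoms.

The reactant `C=[C:7](C[C:2](C)=[C:8](N)N)[O:9]C` is an open chain that holds all four reacting atoms, C7, C2, C8 and O9. C7 carries a methoxy group through O9, a terminal methylene end joined to it by a double bond, and a methylene link to C2. C2 carries a methyl group and that same link, and it is double-bonded to C8. C8 carries two amino groups. None of the three reacting carbons bears a hydrogen, and neither species carries a formal charge.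

Two bonds form and one breaks: C7-C2 forms, C8-O9 forms and C7-O9 breaks, while C8-C2 drops to a single bond. The methoxy group thereby changes its carbon, from C7 to C8, with O9 still bearing its methyl group. At the saddle point C7, C2, C8 and O9 make up a ring of four atoms.

The product `C=[C:7]1C[C@@:2]1(C)[C:8](N)(N)[O:9]C` has a new ring of three carbons: C7, the methylene link and C2. C7 now bears the terminal methylene end as a double bond outside that ring. C2 bears the methyl group and C8, and it is a stereocentre, drawn with one configuration. C8 is now a saturated carbon with the two amino groups, the methoxy group and C2 around it.

Electronic energies in the gas phase, barriers from the minimum at the reactant end of the path; both levels on geometries from B3LYP-D3(BJ)/def2-SVP. Between M06-2X/def2-TZVP and ωB97M-V/def2-TZVP this step's barrier moves by -2.6 kcal/mol: from 69.6 kcal/mol to 67.0 kcal/mol. Of its class 125 steps are computed alike: for them that move has a median of -2.7 kcal/mol, and eight of ten lie between -3.8 kcal/mol and -1.8 kcal/mol: this step lies inside that span. What carries over to a next step computed alike is the barrier at M06-2X/def2-TZVP plus the class's median, with an allowance of 1.1 kcal/mol, as an estimate of the barrier at ωB97M-V/def2-TZVP: it held in eight of ten or more of these steps. Left as it stands, this step's 69.6 kcal/mol at M06-2X/def2-TZVP lies 2.6 kcal/mol from its barrier at ωB97M-V/def2-TZVP; once the median is added the distance is 0.1 kcal/mol (the sum: 66.9 kcal/mol): within the allowance. The 125 steps counted include this step.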